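Given `C/[CH:2]=[C:6](/N)[C:5](=[O:1])[NH:4]C>>C[C@@H:2]([C:6](N)=[C:5]=[O:1])[NH:4]C`, which bonds have to be made and broken at N4, C2 and C5, and what does each reacting atom bear on either side? The class of this step gathers steps that start from one molecule, drawn from two public data sets and recomputed at one level, in each of which, as here, a carbon-nitrogen bond forms, a carbon-nitrogen bond breaks, a carbon-carbon single bond becomes a double bond and a carbon-carbon double bond becomes a single bond. Of a structure only the changing bonds, and which of them have an atom in common, decide on membership; 9 non-hydrogen atoms is the largest member's size.

N4-C2 forms and N4-C5 breaks: the methylamino nitrogen N4 passes from the carbonyl carbon C5 to the alkene carbon C2. The reactant is a neutral, open-chain molecule, a secondary amide of an unsaturated acid. In it C5 bears O1, N4 and C6. N4 bears a methyl group and one hydrogen. C6 bears a primary amino group and is doubly bonded to C2, and C2 bears a methyl group and one hydrogen. C6-C2 drops to a single bond, and C5-C6 rises to a double bond. The product is a ketene: C5 now bears O1 and C6 alone, C6 bears the amino group and C2, and C2, a stereocentre as drawn, bears the methylamino group, a methyl group and one hydrogen. At the saddle point N4, C2, C6 and C5 form a ring of four atoms, with O1 outside it.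

The two barriers told here count from the minimum at the reactant end of the path; in this class one molecule passes through the saddle point; all at B3LYP-D3(BJ)/def2-SVP in the gas phase, the geometries and harmonic frequencies too. Vibrations keep half a quantum each even at absolute zero: the zero-point energy; its change on the way to the saddle point goes into the barrier. This step has an electronic barrier of 61.4 kcal/mol; with zero-point energy it stands at 59.7 kcal/mol: a correction of -1.7 kcal/mol. 165 steps counted for the class: a median correction of -1.8 kcal/mol, four in five between -2.9 kcal/mol and -1.1 kcal/mol; this step's correction lies inside that range. A margin of 1.1 kcal/mol around the electronic barrier less 1.8 kcal/mol took in at least four in five of these steps: keep it for a further step. The rule's answer for this step is 59.6 kcal/mol, the calculated barrier 59.7 kcal/mol; they part by 0.1 kcal/mol: inside the margin.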